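Which groups sit at the reacting atoms of `CC(=O)N[C@]1(C)C[C@H:7]2[CH:8]=[N:2][C@:4]1(C)[N:5]=[N:3]2>>CC(=O)N[C@]1(C)C[CH:7]=[CH:8][N:2]=[C:4]1C.[N:3]#[N:5]`? C4 bears a methyl group and is bonded to a quaternary carbon that carries another methyl group and the nitrogen of an acetamide group. C7 bears a hydrogen and is bonded to a methylene carbon, which leads on to that same quaternary carbon.

As drawn, from left to right, this step is a retro-Diels-Alder loss of dinitrogen from the bicyclic adduct of an azine and an alkene.

How is the reactant built? C4 and C7 are its two bridgeheads, joined by three bridges of two atoms each: N5 doubly bonded to N3, N2 doubly bonded to C8, and the methylene carbon bonded to the quaternary carbon. Any two bridges with the bridgeheads make a six-membered ring.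

Which bonds change? C4-N5 and N3-C7 break, and the nitrogen bridge leaves as dinitrogen, with a triple bond between N3 and N5.

What is new in the remaining ring? This six-membered ring has C7-C8 and C4-N2 as double bonds, while C8-N2 drops to a single bond. C4, with its methyl group, and C7, with its hydrogen, are now doubly bonded carbons.

Barriers from the reactant at its lowest located minimum, in electronic energy, in the gas phase, on geometries optimised at B3LYP-D3(BJ)/def2-SVP. +1.4 kcal/mol: by so much this step's barrier moves from M06-2X/def2-TZVP, 9.2 kcal/mol, to ωB97M-V/def2-TZVP, 10.6 kcal/mol. Among the 376 steps of its class computed alike the median move is +1.3 kcal/mol; between +1.2 kcal/mol and +1.5 kcal/mol lie eight of ten: this step lies inside that span. To estimate the barrier at ωB97M-V/def2-TZVP of a next step computed alike, take its barrier at M06-2X/def2-TZVP, add the median of the class and keep 0.2 kcal/mol as allowance; eight of ten or more of the counted steps lay inside. This step itself: 9.2 kcal/mol at M06-2X/def2-TZVP against 10.6 kcal/mol at ωB97M-V/def2-TZVP, 1.4 kcal/mol apart; with the median added 10.5 kcal/mol, 0.1 kcal/mol apart: within the allowance. This step is one of the 376 steps counted.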